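Let's start with what is common to both paths, and put the two molecules on the board: `CS(=O)(=O)[N:4]=[N+:6]=[N-:3]` and `CCC[CH:9]=[CH2:8]`. In the azide, N4 carries the methylsulfonyl group, N6 is the middle nitrogen and N3 is the terminal nitrogen, bonded to N6 alone. In the alkene, C8 is the methylene end and C9 carries the propyl chain. Whichever way the two molecules meet, N4 and N3 each take one alkene carbon, and a ring of five atoms closes in the same step. On either path, C8-C9 drops to a single bond and N4-N6 drops to a single bond, and the drawn product has N3 and N6 joined by a double bond.

The fork lies in which end of the azide goes to which carbon. We write one pairing as `CS(=O)(=O)[N:4]=[N+:6]=[N-:3].CCC[CH:9]=[CH2:8]>>CCC[C@H:9]1[N:3]=[N:6][N:4](S(C)(=O)=O)[CH2:8]1`. Here N4-C8 and N3-C9 form, and the product is `CCC[C@@H:9]1[CH2:8][N:4](S(C)(=O)=O)[N:6]=[N:3]1`, with C9 bonded to N3. We call this the substituted carbon at terminal nitrogen path. The other pairing is `CS(=O)(=O)[N:4]=[N+:6]=[N-:3].CCC[CH:9]=[CH2:8]>>CCC[C@H:9]1[N:4](S(C)(=O)=O)[N:6]=[N:3][CH2:8]1`. Here N4-C9 and N3-C8 form, and the product is `CCC[C@@H:9]1[CH2:8][N:3]=[N:6][N:4]1S(C)(=O)=O`, with C9 bonded to N4, the nitrogen that carries the methylsulfonyl group. This is the substituted carbon at substituted nitrogen path.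

That leaves us with two things to ask. What does each transition state look like, bond by bond? And how high is the barrier on each path? We leave both open and walk each path in turn.

We take the substituted carbon at terminal nitrogen path to its saddle point, where the reacting atoms stand in a ring of five. The calculation has lengths of 2.17 Å for N4-C8 and 2.15 Å for N3-C9 at the transition state of the substituted carbon at terminal nitrogen path. Side by side, N4-C8 at the transition state of the substituted carbon at terminal nitrogen path, 2.17 Å, and N3-C9, 2.15 Å, are about the same. For the progress of these bonds we need a convention: bond orders are Wiberg bond orders in the IAO basis, at B3LYP-D3(BJ)/def2-SVP. In those terms, on average the two forming bonds stand at 35% of their change in bond order at the transition state of the substituted carbon at terminal nitrogen path.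

Now the same walk on the substituted carbon at substituted nitrogen path, where the two nitrogen ends have swapped their carbons. Its optimised structure has lengths of 2.24 Å for N4-C9 and 2.11 Å for N3-C8 at the transition state of the substituted carbon at substituted nitrogen path. Here N3-C8 at the transition state of the substituted carbon at substituted nitrogen path, 2.11 Å, is shorter than N4-C9, 2.24 Å. In bond order, on average the two forming bonds stand at 33% of their change in bond order at the transition state of the substituted carbon at substituted nitrogen path.

With both saddle points drawn, we can ask how high they stand. Unless the sentence names something else, read every energy as electronic energy at ωB97M-V/def2-TZVP on geometries from B3LYP-D3(BJ)/def2-SVP in the gas phase and every barrier as measured from the separated molecules. Putting the two paths next to each other, from the substituted carbon at terminal nitrogen path to the substituted carbon at substituted nitrogen path the barrier in electronic energy above the separated molecules at ωB97M-V/def2-TZVP//B3LYP-D3(BJ)/def2-SVP in the gas phase goes down by 1.4 kcal/mol, from 19.2 kcal/mol to 17.8 kcal/mol. The substituted carbon at substituted nitrogen path is favoured over the substituted carbon at terminal nitrogen path, of the paths computed.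

What sets the two transition states apart? We take one question at a time. Where do they stand along their paths? The transition state is early in both paths. And the progress of the forming bonds, path against path? The mean share of their change in bond order that the two forming bonds have made at the transition state of the substituted carbon at terminal nitrogen path, 35%, and that at the transition state of the substituted carbon at substituted nitrogen path, 33%, are about the same. How evenly does each transition state share out its two forming bonds? The synchronicity at the transition state of the substituted carbon at substituted nitrogen path, 0.86, is smaller than that at the transition state of the substituted carbon at terminal nitrogen path, 0.96.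

Beyond the saddle points lie the two ring products we drew at the start. The reaction energy in electronic energy between the separate, relaxed molecules of the two sides at ωB97M-V/def2-TZVP//B3LYP-D3(BJ)/def2-SVP in the gas phase on the substituted carbon at terminal nitrogen path, -31.5 kcal/mol, and that on the substituted carbon at substituted nitrogen path, -32.1 kcal/mol, are about the same.

One pair of barriers is still missing from the board. The barrier in electronic energy above the separated molecules at B3LYP-D3(BJ)/def2-SVP in the gas phase on the substituted carbon at substituted nitrogen path, 10.5 kcal/mol, is lower than that on the substituted carbon at terminal nitrogen path, 12.2 kcal/mol.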